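The forecaster could see the drawn structures and the bonds that change. It could see no energy, no length and no bond order. The reaction as drawn is `O=[S@:4]1[CH2:3][C:9](c2ccccn2)=[CH:8][CH2:2][O:1]1>>O=[S:4]=[O:1].c1ccc([C:9](=[CH2:3])[CH:8]=[CH2:2])nc1`.

As drawn, from left to right, this step is a retro-hetero-Diels-Alder loss of sulfur dioxide from a sultine to a diene.

What do the structures themselves offer? The six-membered ring runs S4, C3, C9, C8, C2, O1 and back to S4, with a pyridyl group on C9 and a double bond between C9 and C8. Two bonds break, C3-S4 and C2-O1. C3-C9 and C8-C2 each rise to a double bond, C9-C8 drops to a single bond, and O1-S4 rises to a double bond in the sulfur dioxide that leaves.

What should the two breaking bonds look like at the saddle point? The forecaster reasoned that the carbon-sulfur bond would be the weaker of the two and would stretch readily. It expected the carbon-oxygen bond to loosen substantially as well.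

How high should the climb be? The forecaster argued that the pyridyl group would stabilise the forming diene by extended conjugation. That conjugation should lower the barrier somewhat. The forecaster concluded with a single figure for the barrier.

Where on the path should the transition state sit? The forecaster reasoned that the step would be only mildly uphill in electronic energy. The forecaster pictured both bonds well stretched at that point, while the diene would be only partly flattened. The transition state should then lie around the middle of the path.

Now the calculation, and the carbon-sulfur bond. The optimised path runs from a C3-S4 distance of 1.89 Å at the reactant end of the path to a C3-S4 distance of 2.25 Å at the transition state. The forecast of 2.45 Å for C3-S4 was 0.20 Å too long.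

What of the carbon-oxygen bond? Its stretch runs from a C2-O1 distance of 1.44 Å at the reactant end of the path to a C2-O1 distance of 2.01 Å at the transition state. The forecast of 2.05 Å for C2-O1 was 0.04 Å too long, which counts as a hit.

The next question needs a scale: the bond orders are of Wiberg's kind, in the IAO basis and the charges are IAO charges, at B3LYP-D3(BJ)/def2-SVP. How far have the bonds come at the saddle point? The two breaking bonds show C3-S4 with a bond order of 0.44 at the transition state and C2-O1 with a bond order of 0.37. Around the carbon framework stand C3-C9 with a bond order of 1.35, C8-C2 with a bond order of 1.45 and C9-C8 with a bond order of 1.37, and the sulfur-oxygen link shows O1-S4 with a bond order of 1.12. C3-S4 stands at 50% of its change in bond order, and C2-O1 stands at 61% of its change in bond order. The two breaking bonds have made 55% of their change in bond order on average, with a synchronicity of 0.90 at the transition state. The blind forecast that the transition state would be central holds: this is a central transition state.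

What do the charges do on the atoms that leave as sulfur dioxide? The ring oxygen shows -0.56 e on O1 at the reactant end of the path and then -0.68 e on O1 at the transition state. The sulfur shows 1.24 e on S4 at the reactant end of the path and then 1.27 e on S4 at the transition state.

How many stages does the path have? Along the path the bonds change in one stage.

That leaves the height of the climb. The level is ωB97M-V/def2-TZVP//B3LYP-D3(BJ)/def2-SVP in the gas phase and the energies are given in electronic energy, unless something else is named; a barrier is counted from the reactant at its lowest located minimum. This step's numbers are for its exo transition state, which lies above the endo one. The climb from the sultine comes out as a 26.3 kcal/mol barrier in electronic energy above the reactant at its lowest located minimum at ωB97M-V/def2-TZVP//B3LYP-D3(BJ)/def2-SVP in the gas phase. The blind forecast of 25.0 kcal/mol for the barrier in electronic energy above the reactant at its lowest located minimum at ωB97M-V/def2-TZVP//B3LYP-D3(BJ)/def2-SVP in the gas phase was 1.3 kcal/mol too low, which counts as a hit.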